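The groups on and next to the reacting atoms can be read from the drawing: `O=C1CC[N+:1](=[CH2:6])[N-:4]1.C[C:5]#[C:2]c1cccc(Cl)c1>>C[C:5]1=[C:2](c2cccc(Cl)c2)[N:4]2C(=O)CC[N:1]2[CH2:6]1`.

As drawn, from left to right, this step is a 1,3-dipolar cycloaddition of an azomethine imine to an alkyne.

What is the molecule on the left? `[CH2:6]=[N+:1]1CCC(=O)[N-:4]1` is a five-membered ring made of two bonded nitrogens, two methylene carbons and one carbonyl carbon. N1 bears the formal positive charge, a ring methylene group and a double bond to the exocyclic methylene carbon C6. N4 bears the formal negative charge and stands between N1 and the carbonyl carbon of the ring.

What does the alkyne bring? In `C[C:5]#[C:2]c1cccc(Cl)c1` the two ends of the triple bond carry different groups and neither carries hydrogen. C5 bears a methyl group. C2 bears a phenyl ring, and the chlorine on that ring stands meta to the alkyne.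

Which bonds change, and between which atoms? Two bonds form. C6-C5 joins the methylene carbon to the methyl-bearing alkyne carbon, and N4-C2 joins the negatively charged nitrogen to the aryl-bearing alkyne carbon. C6-N1 drops to a single bond. C5-C2, a triple bond in the alkyne, is a double bond in the product.

What is new in the product? In `C[C:5]1=[C:2](c2cccc(Cl)c2)[N:4]2C(=O)CC[N:1]2[CH2:6]1` a second five-membered ring runs through N1, N4, C2, C5 and C6, and it shares both nitrogens with the carbonyl-bearing ring. Both formal charges are gone. The methyl group and the chlorophenyl ring stand on the two alkene carbons of the new ring, and C6 is now a ring methylene group.

One level throughout, B3LYP-D3(BJ)/def2-SVP, geometries and harmonic frequencies included; 298.15 K, ideal gases at 1 atm each; in this class two molecules meet at the saddle point; each barrier is taken from the separated molecules. Three terms lead from the electronic barrier to the free energy of activation: zero-point energy, thermal enthalpy, and minus the temperature times the entropy, each as a change. The correction of +14.8 kcal/mol carries this step's electronic barrier, 5.9 kcal/mol, to the barrier in free energy, 20.7 kcal/mol. Taken alone the entropy term amounts to +14.2 kcal/mol; joining two freely moving molecules into one unit at the saddle point trades translation and rotation for vibration. 392 steps of the class are counted: their median correction is +13.9 kcal/mol, and four of five run from +12.7 kcal/mol to +15.4 kcal/mol; this step's correction lies inside that range. The class's lesson for a further step: electronic barrier plus 13.9 kcal/mol for the barrier in free energy; a margin of 1.5 kcal/mol covered at least four in five counted steps. Applied here the rule yields 19.8 kcal/mol, the calculation 20.7 kcal/mol; that leaves 0.9 kcal/mol, which is inside the margin.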